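In `CC[CH2:3][C:6][N:9](C)C>>CC/[CH:3]=[CH:6]\[N:9](C)C` one bond has to be made, H3-C6, and one has to be broken, H3-C3. The step drawn here, read from left to right, is a 1,2-shift of hydrogen in a singlet carbene.

What can be trusted from the drawing alone? On the left, C6 has two neighbours, C3 and N9, and C3 holds two hydrogens, H3 among them, beside an ethyl chain. On the right, the former H3 is bonded to C6, and C3-C6 rises to a double bond. N9 and its two methyl groups stay on C6. That much is plain, yet the drawing carries no energy. What does the passage of H3 from C3 to C6 cost, and what lies between the two sides of the reaction?

A sceptic asks next what any such number stands on. The level is B3LYP-D3(BJ)/def2-SVP in the gas phase and the energies are given in electronic energy, unless something else is named; a barrier is counted from the reactant at its lowest located minimum. The saddle point and the minima on both sides were optimised at B3LYP-D3(BJ)/def2-SVP, and every other level here is a single point on those geometries.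

A barrier is always a barrier at some level. How high is it, then, where the geometries were found? For that starting level, the calculation arrives at a barrier in electronic energy above the reactant at its lowest located minimum at B3LYP-D3(BJ)/def2-SVP in the gas phase that comes to 31.7 kcal/mol. What do the other two levels make of these same structures? One single point returns a barrier in electronic energy above the reactant at its lowest located minimum at M06-2X/6-311+G(d,p)//B3LYP-D3(BJ)/def2-SVP in the gas phase that comes to 33.4 kcal/mol. The other yields a barrier in electronic energy above the reactant at its lowest located minimum at M06-2X/def2-TZVP//B3LYP-D3(BJ)/def2-SVP in the gas phase that comes to 33.1 kcal/mol.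

The two ends of the step deserve the same questioning. What separates them? Beginning again where the geometries were found, the relaxed structures give a reaction energy in electronic energy between the separate, relaxed molecules of the two sides at B3LYP-D3(BJ)/def2-SVP in the gas phase that comes to -30.6 kcal/mol. Next comes a reaction energy in electronic energy between the separate, relaxed molecules of the two sides at M06-2X/6-311+G(d,p)//B3LYP-D3(BJ)/def2-SVP in the gas phase that comes to -27.7 kcal/mol. The remaining single points supply a reaction energy in electronic energy between the separate, relaxed molecules of the two sides at M06-2X/def2-TZVP//B3LYP-D3(BJ)/def2-SVP in the gas phase that comes to -28.5 kcal/mol.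

One question is left for the barriers: how far, and in which direction, does each single-point value stand from the starting one? Taking the levels in the order used above, set against B3LYP-D3(BJ)/def2-SVP, M06-2X/6-311+G(d,p)//B3LYP-D3(BJ)/def2-SVP raises the barrier, counted from the reactant at its lowest located minimum, by 1.7 kcal/mol, both in electronic energy in the gas phase. And the remaining level? Set against B3LYP-D3(BJ)/def2-SVP, M06-2X/def2-TZVP//B3LYP-D3(BJ)/def2-SVP raises the barrier, counted from the reactant at its lowest located minimum, by 1.4 kcal/mol, both in electronic energy in the gas phase.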